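The question is what barrier and what reaction energy each level of theory gives for the step `C[C:8]1=[N+:5]([O-:6])CCC1.c1cc([C:3]#[CH:7])ccn1>>C[C@:8]12CCC[N:5]1[O:6][CH:7]=[C:3]2c1ccncc1` on one set of optimised geometries.

Two bonds have to form, C8-C3 and O6-C7, and no bond is drawn as breaking. C8 carries the methyl group and is bound to N5, which holds a formal positive charge and carries O6 with a formal negative charge. C3 carries the pyridine ring, and C7 carries a hydrogen. As the new bonds close, C8-N5 drops to a single bond, while C3-C7, drawn triple in the reactant, is drawn double in the product. As drawn, from left to right, this step is a 1,3-dipolar cycloaddition of a nitrone to an alkyne. At the saddle point the reacting atoms form a ring of five atoms.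

The saddle point and the minima on both sides were optimised at B3LYP-D3(BJ)/def2-SVP, and every other level in this answer is a single point on those geometries. How high is the barrier at the level of the optimisation, and how much energy does the step release? What does each other level give, and what is its shift against that first level?

Here the level is B3LYP-D3(BJ)/def2-SVP in the gas phase, energies are told in electronic energy and a barrier is measured from the separated molecules, save where something else is named. The step has a 5.0 kcal/mol barrier in electronic energy above the separated molecules at B3LYP-D3(BJ)/def2-SVP in the gas phase. Beside this barrier stands a reaction energy that comes to -47.2 kcal/mol in electronic energy between the separate, relaxed molecules of the two sides at B3LYP-D3(BJ)/def2-SVP in the gas phase.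

The next level has the same basis set and leaves out the dispersion term. Now the step has a 15.1 kcal/mol barrier in electronic energy above the separated molecules at B3LYP/def2-SVP//B3LYP-D3(BJ)/def2-SVP in the gas phase. Its energy of reaction appears as a reaction energy that comes to -37.2 kcal/mol in electronic energy between the separate, relaxed molecules of the two sides at B3LYP/def2-SVP//B3LYP-D3(BJ)/def2-SVP in the gas phase. At B3LYP-D3(BJ)/def2-SVP, in electronic energy, the D3(BJ) dispersion term lowers the barrier, counted from the separated molecules, by 10.1 kcal/mol.

Another basis set comes next, again with the dispersion term left out. The calculation here yields a 14.5 kcal/mol barrier in electronic energy above the separated molecules at B3LYP/6-31G(d)//B3LYP-D3(BJ)/def2-SVP in the gas phase. The two sides of the step are separated by a reaction energy that comes to -38.9 kcal/mol in electronic energy between the separate, relaxed molecules of the two sides at B3LYP/6-31G(d)//B3LYP-D3(BJ)/def2-SVP in the gas phase. In electronic energy in the gas phase, the change from B3LYP-D3(BJ)/def2-SVP to B3LYP/6-31G(d)//B3LYP-D3(BJ)/def2-SVP raises the barrier, counted from the separated molecules, by 9.5 kcal/mol.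

A third basis set follows, this time with the dispersion term included. The step then shows a 10.1 kcal/mol barrier in electronic energy above the separated molecules at B3LYP-D3(BJ)/def2-TZVP//B3LYP-D3(BJ)/def2-SVP in the gas phase. For the overall change there is a reaction energy that comes to -39.5 kcal/mol in electronic energy between the separate, relaxed molecules of the two sides at B3LYP-D3(BJ)/def2-TZVP//B3LYP-D3(BJ)/def2-SVP in the gas phase. In electronic energy in the gas phase, the change from B3LYP-D3(BJ)/def2-SVP to B3LYP-D3(BJ)/def2-TZVP//B3LYP-D3(BJ)/def2-SVP raises the barrier, counted from the separated molecules, by 5.1 kcal/mol.

Two other functionals remain, and both use a basis set that has not yet appeared. The first of them yields a 9.0 kcal/mol barrier in electronic energy above the separated molecules at M06-2X/6-311+G(d,p)//B3LYP-D3(BJ)/def2-SVP in the gas phase. With it comes a reaction energy that comes to -46.6 kcal/mol in electronic energy between the separate, relaxed molecules of the two sides at M06-2X/6-311+G(d,p)//B3LYP-D3(BJ)/def2-SVP in the gas phase. In electronic energy in the gas phase, the change from B3LYP-D3(BJ)/def2-SVP to M06-2X/6-311+G(d,p)//B3LYP-D3(BJ)/def2-SVP raises the barrier, counted from the separated molecules, by 4.0 kcal/mol.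

The second of them yields a 10.5 kcal/mol barrier in electronic energy above the separated molecules at ωB97X-D/6-311+G(d,p)//B3LYP-D3(BJ)/def2-SVP in the gas phase. With it comes a reaction energy that comes to -46.0 kcal/mol in electronic energy between the separate, relaxed molecules of the two sides at ωB97X-D/6-311+G(d,p)//B3LYP-D3(BJ)/def2-SVP in the gas phase. In electronic energy in the gas phase, the change from B3LYP-D3(BJ)/def2-SVP to ωB97X-D/6-311+G(d,p)//B3LYP-D3(BJ)/def2-SVP raises the barrier, counted from the separated molecules, by 5.5 kcal/mol.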